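In `O=[C:5]1[CH2:6][C:9](F)(F)[CH2:7]1>>O=[C:5]=[CH2:6].F[C:9](F)=[CH2:7]`, the bonds to account for are C6-C9 and C7-C5, and both break. As drawn, from left to right, this step is a [2+2] cycloreversion of a cyclobutanone to a ketene and an alkene. The starting material `O=[C:5]1[CH2:6][C:9](F)(F)[CH2:7]1` is a ring of four carbons: the carbonyl carbon C5, the methylene carbons C6 and C7 bonded to it, and C9, which carries two fluorines and stands across the ring from C5. C6-C5 rises to a double bond, and C5 with its oxygen and C6 makes up the ketene `[CH2:6]=[C:5]=O`. C9-C7 rises to a double bond, and C9 with its two fluorines and C7 makes up the alkene `[CH2:7]=[C:9](F)F`. Each product has one methylene end: C6 in the ketene, C7 in the alkene. The geometries are those optimised in the gas phase, and a solvent model enters by single-point energies on them; barriers are told in electronic energy, at B3LYP-D3(BJ)/def2-SVP; a barrier is counted from the reactant at its lowest located minimum. The barrier of this step is 53.5 kcal/mol in a conductor-like polarizable continuum model of acetonitrile, 55.2 kcal/mol in the SMD (solvation model based on density) continuum model of acetonitrile; that makes a shift of +1.7 kcal/mol. Looking at all 53 counted steps of this class, a median shift of +1.1 kcal/mol is found, and a span of +0.8 kcal/mol to +1.4 kcal/mol for eight of ten; this step belongs to those counted and lies above that span. If a further step of this class is in question, the class's rule gives that step's barrier in the SMD model of acetonitrile as the one in the conductor-like model of acetonitrile plus 1.1 kcal/mol, plus or minus 0.3 kcal/mol, the farthest that the span runs from its median; the margin is on the shift alone, not on how true either model is. Worked through for this step, 53.5 kcal/mol plus 1.1 kcal/mol equals 54.6 kcal/mol; the barrier computed in the SMD model of acetonitrile is 55.2 kcal/mol; the gap, 0.6 kcal/mol, lies outside the margin; had nothing been added, 1.7 kcal/mol would lie between the two.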